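`CC[N+:5](=[CH2:7])[O-:8].FC[C:3]#[CH:9]>>CC[N:5]1[CH2:7][C:3](CF)=[CH:9][O:8]1`

`COC(=O)C[N+:5](=[CH2:7])[O-:8].FC[C:3]#[CH:9]>>COC(=O)C[N:5]1[CH2:7][C:3](CF)=[CH:9][O:8]1`

The pair shown is made of two reactions of a single class: from left to right as drawn, a 1,3-dipolar cycloaddition of a nitrone to an alkyne each time.

Both reactions start from the same alkyne and end in the same ring skeleton. On the left-hand side of each stand two separate molecules: a nitrone, in which N5 carries a formal positive charge, O8 a formal negative charge and C7 is a methylene end doubly bonded to N5; and a terminal alkyne, whose C3 bears a fluoromethyl group and whose C9 bears hydrogen. On the right-hand side stands one molecule, a five-membered ring that runs N5, C7, C3, C9, O8 and closes back on N5. Two bonds form, C7-C3 and O8-C9; the left-hand side has neither of them. C7-N5 drops to a single bond. C3-C9, a triple bond on the left, is a double bond on the right. The formal charges on N5 and O8 are gone. The one group that is changed is the substituent on N5: ethyl in the ethyl member, (methoxycarbonyl)methyl in the (methoxycarbonyl)methyl member. On each side it stands on N5, an atom whose bonds change, and the ester group of the (methoxycarbonyl)methyl member lies one methylene carbon further off.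

The reaction energies compared are electronic ones, from the single level B3LYP-D3(BJ)/def2-SVP; the four numbers rest on the structures optimised in the gas phase; either member's reaction energy is a difference between the separate, relaxed molecules of the two sides: right-hand side less left-hand side; lower means further towards the negative; at 1.0 kcal/mol or less apart, two reaction energies are too close to call.

In the gas phase the reaction energy of the ethyl member is -52.8 kcal/mol and that of the (methoxycarbonyl)methyl member -56.4 kcal/mol; the (methoxycarbonyl)methyl member's reaction energy is the lower of the two, by 3.6 kcal/mol.

The reaction energies in a conductor-like polarizable continuum model of acetonitrile are -47.9 kcal/mol (the ethyl member) and -49.8 kcal/mol (the (methoxycarbonyl)methyl member): the (methoxycarbonyl)methyl member is lower in reaction energy by 1.9 kcal/mol.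

The difference, the (methoxycarbonyl)methyl member's reaction energy less the ethyl member's, is itself a reaction energy: that of a formal exchange, the (methoxycarbonyl)methyl member's reaction run forwards and the ethyl member's run backwards.

Putting the conductor-like model of acetonitrile in place of the gas phase shifts the ethyl member's reaction energy by +4.9 kcal/mol and the (methoxycarbonyl)methyl member's by +6.6 kcal/mol; the difference was -3.6 kcal/mol and becomes -1.9 kcal/mol: a change of 1.7 kcal/mol.

In this class, where 301 pairs of 307 reactions are counted, the median shift of a reaction energy is 5.4 kcal/mol in size, the median change of a difference 0.4 kcal/mol; eight in ten differences change by 1.0 kcal/mol or less; a lower member can be named in the gas phase in 193 pairs: in the conductor-like model of acetonitrile the same member is lower in 174, the other in none, and the call is too close in 19; that count includes this pair.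

Looking ahead to the next pair of this class, estimate the difference in the conductor-like model of acetonitrile by the one in the gas phase; eight times out of ten the two lie within 1.0 kcal/mol; of the 193 ranked pairs the ranking survives in 174; for a single reaction energy the median shift is 5.4 kcal/mol, two times the difference's 0.4 kcal/mol or more; the 1.0 kcal/mol reflects how the differences scatter, not how accurate the continuum model is.

Carried over unchanged, this pair's difference would be off by 1.7 kcal/mol, outside the 1.0 kcal/mol allowed; the ranking is the same both times: the (methoxycarbonyl)methyl member lies lower in the gas phase and in the conductor-like model of acetonitrile.

How often such an estimate holds was counted on some computed cases of the class; for further cases it may hold less often.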